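`C1C[CH:9]([C:6]#[N:7])C1`

Reading the drawing first: the reacting carbon C9 is a ring carbon with one hydrogen, two ring methylene groups as neighbours, and a cyano group as its substituent. That group is attached through C6, and N7 stands at its open end. Reaction as drawn: `C1C[CH:9]([C:6]#[N:7])C1>>C1C[CH:9]([N+:7]#[C-:6])C1`. The bonds that change in this step: a carbon-nitrogen bond forms and a carbon-carbon bond breaks; the members of its class, steps that start from one molecule, drawn from two public data sets and recomputed here, share this pattern. The sorting looks at the changing bonds and at which of them share an atom, at nothing beyond in the molecule; the members hold up to 10 non-hydrogen atoms.

The reactant is a single molecule, a four-membered carbon ring with one substituent. A third methylene group links the two neighbours of C9. A triple bond ties C6 to N7, and N7 has C6 as its sole neighbour. Neither C6 nor N7 carries a hydrogen, and no atom of the reactant bears a formal charge. Both sides of the arrow hold the same atoms, which makes the two structures isomers, and the step calls for no second molecule. C6-C9 breaks and N7-C9 forms. The product has an isocyano group in place of the cyano group: N7 now bears C9 and C6 and a formal positive charge, and C6, now the terminal atom, bears a formal negative charge.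

The two barriers are taken from the minimum at the reactant end of the path; one level serves throughout, B3LYP-D3(BJ)/def2-SVP in the gas phase, for geometries and harmonic frequencies too; in this class one molecule passes through the saddle point. At absolute zero the vibrations still hold energy, the zero-point energy; its change up to the saddle point corrects the electronic barrier. -2.0 kcal/mol: that is the correction of this step, whose barrier is 63.8 kcal/mol in electronic energy and 61.8 kcal/mol with zero-point energy. 250 steps counted for the class: a median correction of -2.1 kcal/mol, four in five between -3.1 kcal/mol and -1.7 kcal/mol; this step's correction lies inside that range. To estimate a further step of this class, take 2.1 kcal/mol off its electronic barrier and expect to be within 1.0 kcal/mol, as for at least four in five counted steps. Here: 61.7 kcal/mol with the median correction, 61.8 kcal/mol by the calculation: 0.1 kcal/mol apart, inside the margin.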